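In `CC(=O)[N-:9]/[N+:6](C)=[N:8]/C.C[CH:3]=[CH2:1]>>CC(=O)[N:9]1[N:6](C)[N:8](C)[CH2:1][C@@H:3]1C`, which bonds change, and how large is the barrier of this step?

As drawn, from left to right, this step is a 1,3-dipolar cycloaddition of an azimine to an alkene.

Two bonds have to be made: N8-C1 forms, and N9-C3 forms. Nothing breaks outright in the drawing: N8-N6 drops to a single bond, and C1-C3 drops to a single bond. Now take each molecule in turn. The azimine is a chain of three nitrogen atoms. N9, at one end, bears an acetyl group and the formal negative charge. N6, in the middle, bears a methyl group and the formal positive charge. N8, at the other end, bears a methyl group and is double-bonded to N6. The alkene is propene: C1 is its methylene end, and C3 bears a methyl group and one hydrogen. At the saddle point the reacting atoms form a ring of five atoms, and the arrangement is endo, the reference group being the methyl group on C3. What is new in the product is a saturated ring closed by the two new bonds, with C3 as a stereocentre and both formal charges gone.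

In this class two molecules meet at the saddle point; its barriers here are measured from the separated molecules, at B3LYP-D3(BJ)/def2-SVP, gas phase, on that level's own geometries and harmonic frequencies. The energy that vibrations keep at absolute zero, the zero-point energy, differs between starting point and saddle point: that difference is added to the electronic barrier. +1.7 kcal/mol: that is the correction of this step, whose barrier is 4.8 kcal/mol in electronic energy and 6.5 kcal/mol with zero-point energy. 198 steps of the class are counted: their median correction is +1.6 kcal/mol, and four of five run from +1.2 kcal/mol to +2.0 kcal/mol; this step's correction lies inside that range. On a further step of the class add 1.6 kcal/mol to the electronic barrier and keep a margin of 0.4 kcal/mol: that held in at least four of five counted steps. This step's own sum, 6.4 kcal/mol, misses the computed 6.5 kcal/mol by 0.1 kcal/mol: inside the margin.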